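I read the drawing before anything else. The reactant is `NC(O)(O)C(O)(O)NO`, and with labels the step is `N[C:6](O)([OH:4])[C:2](O)(O)[NH:3]O>>N[C@@:6](O)([NH:3]O)[C:2](O)(O)[OH:4]`. C6 and C2 are neighbours, joined by a single bond. C6 carries an amino group and two hydroxyl groups, and one of these hydroxyl groups is O4. C2 carries two hydroxyl groups and N3. N3 bears one hydrogen and a hydroxyl group of its own. Every substituent on both carbons is a heteroatom.

Now the product, `N[C@@:6](O)([NH:3]O)[C:2](O)(O)[OH:4]`. N3 sits on C6 and O4 sits on C2. So two groups have swapped carbons. I list the bonds. C6-N3 forms. C2-O4 forms. C6-O4 breaks. C2-N3 breaks. The four reacting atoms, C6, O4, C2 and N3, close a ring of four at the saddle point. No hydrogen changes its partner.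

What would one expect from the structures alone? The forecaster pictured N3 and O4 both bridging the two carbons, each partly bonded to both. It reasoned that two strong single bonds must be weakened at once, with no charge separation to help, so the barrier should be high. The forecaster thought that the lone pairs of the hydroxyl and amino groups would ease the cost somewhat. It also expected the two sides to be close in energy, so that the ring and the weakened bonds would set the barrier. On geometry, the forecaster argued that nitrogen should bridge rather evenly, since its lone pair was thought to be the more available one. Both carbon-nitrogen contacts were expected to be stretched, the forming one slightly the longer. The forecaster judged that the breaking C2-N3 bond would have given up its strength at such a distance, while the forming C6-N3 bond would be only a weak contact.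

I commit to geometry before energy. The calculation gives C6-N3 at 2.26 Å and C2-O4 at 2.11 Å and C6-O4 at 1.98 Å and C2-N3 at 2.31 Å at the transition state. On the forming carbon-nitrogen contact: the forecast of 2.12 Å for C6-N3 was 0.14 Å too short, which counts as a hit. On the breaking one: the forecast of 2.05 Å for C2-N3 was 0.26 Å too short. For the oxygen I set its two contacts side by side: C2-O4 at the transition state, 2.11 Å, is longer than C6-O4, 1.98 Å.

Lengths alone do not tell me how far each bond has changed. I need bond orders, and I fix the terms: by bond order is meant the Wiberg bond order in the IAO basis, by charge the IAO charge, at B3LYP-D3(BJ)/def2-SVP on the data set's geometries. For nitrogen the calculation gives this: C2-N3 has made 87% of its change in bond order at the transition state, and C6-N3 has made 28% of its change in bond order. On these two bonds: the blind forecast that C2-N3 would be further along than C6-N3 at the transition state holds: at the transition state, C2-N3 is further along than C6-N3. For oxygen: C6-O4 has made 66% of its change in bond order at the transition state, and C2-O4 has made 20% of its change in bond order. What remains of the two breaking bonds? The bond order of C2-N3 at the transition state, 0.14, is smaller than that of C6-O4, 0.33. Between the two breaking bonds, at the transition state, C2-N3 is further along than C6-O4. How even is the whole exchange? The calculation gives a synchronicity of 0.65 at the transition state. Where does the saddle point stand between the two sides? By the calculation, the four forming and breaking bonds have made 50% of their change in bond order on average at the transition state, and the transition state is central.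

Do the bridging atoms carry charge? The calculation gives N3 with a charge of -0.50 e at the transition state and O4 with a charge of -0.75 e. The two carbons come out as C6 with a charge of 0.43 e and C2 with a charge of 0.56 e.

Only now the energies. I state the convention: energies are given in electronic energy at B3LYP-D3/TZVP in the gas phase, unless something else is named, and a barrier is counted from the reactant as the data set optimised it on its own. The saddle point and the energies, at B3LYP-D3/TZVP, come from the RGD1 data set, which assigned the saddle point to this reaction with a trained classifier and reports no path followed from it at a DFT level; ours, on the data set's geometries, are the bond orders and charges, at B3LYP-D3(BJ)/def2-SVP. How high is the climb? The calculation gives a barrier of 77.9 kcal/mol in electronic energy at B3LYP-D3/TZVP in the gas phase (above the reactant as the data set optimised it on its own). On that height: the blind forecast of 45.0 kcal/mol for the barrier in electronic energy at B3LYP-D3/TZVP in the gas phase (above the reactant as the data set optimised it on its own) was 32.9 kcal/mol too low. How do the two sides compare? The calculation gives a -3.0 kcal/mol reaction energy in electronic energy at B3LYP-D3/TZVP in the gas phase (between the molecules of the two sides, each as the data set optimised it on its own). For the way back the calculation gives a reverse barrier of 80.9 kcal/mol in electronic energy at B3LYP-D3/TZVP in the gas phase (above the product as the data set optimised it on its own).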